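Look at the groups around the reacting atoms in this drawing: `C1CC[NH+:6]([C@](c2c(nnc(-c3ccc(cc3)Cl)c2-c2ccc(cc2)Cl)O)([O-:4])OCC(F)(F)F)C1.[O:10]=[c:9]1[nH:8]cccc1>>[N:6]1([C@]([OH:4])(OCC(F)(F)F)c2c(c(-c3ccc(cc3)Cl)nnc2O)-c2ccc(Cl)cc2)CCCC1.c1c[c:9]([n:8]cc1)[OH:10]`. Start with the substrate on the left. Its tetrahedral carbon carries four groups: O4 with a formal negative charge, a trifluoroethoxy group, a pyridazine ring, and N6, the nitrogen of a pyrrolidine ring. N6 bears H6 and a formal positive charge. The pyridazine ring has a hydroxyl group on the carbon next to the point of attachment and two para-chlorophenyl groups. Now the pyridone: N8 bears H8, and its neighbour C9 carries O10 as a carbonyl oxygen.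

What has to change? Two bonds form, O4-H8 and H6-O10, and two break, N6-H6 and N8-H8. O10-C9 turns into a single bond. On the right, both formal charges are gone, and N8 carries no hydrogen.

The step is a proton relay through 2-pyridone that turns a zwitterionic tetrahedral adduct into the neutral one.

So where do the two hydrogens sit at the saddle point? Take H8, and you have N8-H8 of length 1.04 Å at the reactant end. The calculation then shows N8-H8 at 1.28 Å at the saddle and an O4-H8 distance of 1.19 Å in the transition state, and the neutral adduct has an O4-H8 length of 1.00 Å at the product end of the path. And H6? You begin with an N6-H6 separation of 1.05 Å at the reactant end. The computed saddle point has an N6-H6 distance of 1.22 Å in the transition state and an H6-O10 distance of 1.28 Å in the transition state, and the hydroxyl group of the new ring has H6-O10 of length 1.00 Å at the product end.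

What do the bonds themselves look like there? GFN2-xTB yielded the Wiberg bond orders. Around H8 you find N8-H8 with a bond order of 0.42 at the saddle and O4-H8 with a bond order of 0.44. Around H6 you find N6-H6 with a bond order of 0.51 and H6-O10 with a bond order of 0.37. The carbonyl group of the pyridone shows O10-C9 with a bond order of 1.31.

How high is the barrier? For the energies, the measure is gas-phase free energy (298 K and 1 atm, Grimme's treatment of low modes), from the starting minimum, unless noted; at the reactant end the molecules lie together as a single complex. The energies and structures are those of OrbMol v2, a neural network potential. The calculation yields a 2.7 kcal/mol barrier. And where does the step finish? Here you have a -0.3 kcal/mol reaction energy, between the two end minima, with the products still together as one complex. The path was followed from one starting conformer. The potential imitates ωB97M-V/def2-TZVPD. One shift fitted to DFT on similar steps lowered the energy of the saddle point by three tenths of a kcal/mol.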